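`C1[CH2:3][N:1]([C:4](=[O:5])[CH2:7][C:2]#N)[CH2:6][C@@H]1N(CC)c1ncnc2[nH]ccc21`

The bond C4-N1 is what turns here. I draw the whole molecule: `C1[CH2:3][N:1]([C:4](=[O:5])[CH2:7][C:2]#N)[CH2:6][C@@H]1N(CC)c1ncnc2[nH]ccc21`. The origin of both geometries and energies is OrbMol v2, a neural network potential. I start at N1. It sits in a pyrrolidine ring and has C3 and C6 as its ring neighbours. C4 is its third neighbour, and C4 carries the carbonyl oxygen O5 and the methylene C7. C7 holds the nitrile through C2. On the far side of the ring, a ring carbon bonded to C6 bears an amine nitrogen. That nitrogen carries an ethyl group and a pyrrolopyrimidine. A ring methylene separates that carbon from C3. The step is a rotation about the carbon-nitrogen bond of a tertiary amide. The drawing leaves me several questions. Which ring carbon lies on the side of O5 at each end? How far do the ring carbons swing around the bond? Does N1 stay flat on the way up? Does the carbonyl change along the way? Does the cyanomethyl arm stay still? What does the turn cost, and does the end sit level with the start? Is there another way round? I take the shape first. The side of O5 is held by C3 in the starting form and by C6 in the final form. The dihedral angle O5-C4-N1-C3 is about 0° in the starting form, 57° at the top of the barrier and about 175° in the final form. The dihedral angle O5-C4-N1-C6 reads -63° at the top of the barrier, against about 180° in the starting form and about -5° in the final form. At the top of the barrier both groups on N1 lean toward O5, one on each face of the carbonyl plane. C4-N1 is 1.35 Å in the starting form, 1.42 Å at the top of the barrier and 1.35 Å in the final form. At the top of the barrier the angle sum at N1 comes to about 330°; it is 360° in the starting form and 360° in the final form. In the starting form C4-O5 is 1.22 Å, at the top of the barrier 1.20 Å, in the final form 1.22 Å. At the top of the barrier C4-C7 reads 1.52 Å; it is 1.54 Å in the starting form and 1.54 Å in the final form. I check the arm. The group joined through C4-C7 turns as well. The torsion N1-C4-C7-C2 is about 60° in the starting form, 44° at the top of the barrier and about -70° in the final form. Now I come to the energies. Energies are gas-phase electronic energy, counted from the starting form, if nothing else is said. I find a barrier of 17.6 kcal/mol in electronic energy. A single initial conformer stands behind the barrier. I also note 17.3 kcal/mol as the free energy of activation at 298 K and one atmosphere (low modes after Grimme). OrbMol v2 was trained to match ωB97M-V with def2-TZVPD. The end lies at 0.5 kcal/mol in electronic energy against the start, which counts as level. In free energy at 298 K the end lies at 0.8 kcal/mol against the start. Just one of the two ways over the top was calculated.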